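The drawing `FC(F)(F)c1cccc(-[c:4]2[n:5][n:3][cH:8][n:11][n:6]2)c1.CO[C:10]#[CH:2]>>CO[C:10]1=[CH:2][C@:4]2(c3cccc(C(F)(F)F)c3)[N:5]=[N:3][C@H:8]1[N:11]=[N:6]2` places one substituent on each partner: a phenyl ring with a trifluoromethyl group in its meta position stands on C4 of the azine, which has a hydrogen on C8, and a methoxy group stands on C10 of the alkyne, which has a hydrogen on C2. The step drawn here, read from left to right, is a Diels-Alder reaction of an azine with an alkyne. The azine is a six-membered ring of four nitrogen atoms and two carbon atoms. C4 and C8 stand opposite each other in this ring, with N5 and N6 bonded to C4 and with N3 and N11 bonded to C8. The nitrogen atoms form two bonded pairs, N5 with N3 and N6 with N11. The alkyne is terminal, and its triple bond joins C10 to C2. Two bonds form, C4-C2 and C8-C10: the hydrogen-bearing alkyne carbon joins the aryl-bearing ring carbon, and the methoxy-bearing alkyne carbon joins the hydrogen-bearing ring carbon. C2-C10 drops from a triple to a double bond. C4-N5, C4-N6, N3-C8 and N11-C8 each drop to a single bond, while N5-N3 and N6-N11 each rise to a double bond. The product is bicyclic, with C4 and C8 as its bridgeheads and with three two-atom bridges between them. C4 now bears the aryl ring, two nitrogen atoms and C2; C8 bears its hydrogen, two nitrogen atoms and C10. Electronic energies in the gas phase, barriers from the separated molecules; both levels on geometries from B3LYP-D3(BJ)/def2-SVP. This step's barrier is 16.6 kcal/mol at M06-2X/def2-TZVP and 15.7 kcal/mol at ωB97M-V/def2-TZVP: it moves by -0.9 kcal/mol. Over 182 steps of the class, computed alike, that change has a median of -0.2 kcal/mol; its middle eight tenths run from -0.7 kcal/mol to +0.2 kcal/mol: this step lies under the lower end of that span. A small median move, -0.2 kcal/mol: the allowance is what to mind; for a next step computed alike expect the barrier at ωB97M-V/def2-TZVP within 0.5 kcal/mol of its barrier at M06-2X/def2-TZVP plus the class's median: eight of ten or more of the steps counted came within the allowance. With no median added, this step's two barriers, 16.6 kcal/mol and 15.7 kcal/mol, are 0.9 kcal/mol apart; the median puts the sum at 16.4 kcal/mol, a distance of 0.7 kcal/mol: outside the allowance. The 182 steps counted include this step.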